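`c1(cccc2[cH:1][c:2]([C:4]([N:7]3[CH2:5]C(N4CCCC4)[CH2:3]3)=[O:6])[nH]c12)C`

Next to the moving bond sit the carbonyl oxygen O6, the indole carbon C2 and, on the nitrogen side, the ring methylene carbons C3 and C5 of an azetidine, in `c1(cccc2[cH:1][c:2]([C:4]([N:7]3[CH2:5]C(N4CCCC4)[CH2:3]3)=[O:6])[nH]c12)C`. The step is a rotation around the carbon-nitrogen bond of a tertiary amide. The azetidine is the part that swings; its far carbon bears a pyrrolidine through that ring's nitrogen, and the indole, with a methyl group on its benzene ring beside the hydrogen-bearing nitrogen, stays on C4 through C2. Both geometries and energies were produced by a neural network potential, OrbMol v2. The drawing leaves several things open. Which methylene carbon stands on the oxygen side at each end of the path? How far do the torsions travel? Does the amide bond stretch at the saddle, and does N7 change its shape there? Does the neighbouring bond to the indole take part? How tall is the barrier, and does either end lie lower?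

The end points come first. The side of O6 is held by C3 in the first minimum and by C5 in the second minimum. C3 and C5 are alike in the drawing, so any gap between the ends comes from the shape of the rest. The path between them reads as a pair of torsions: the torsion O6-C4-N7-C3 goes from about -15° in the first minimum to 51° in the transition structure and to about 140° in the second minimum, and the torsion angle O6-C4-N7-C5 goes from about -140° through -51° in the transition structure to about 15°. At the transition state both groups on N7 lean toward O6, one on each face of the carbonyl plane. Further readings describe the amide group itself. In the first minimum C4-N7 is 1.37 Å, at the saddle point 1.44 Å, in the second minimum 1.37 Å. The angle sum at N7 is 343° in the first minimum, about 320° at the transition state and 343° in the second minimum. C4-O6 measures 1.21 Å in the transition structure, against 1.22 Å in the first minimum and 1.22 Å in the second minimum. The other bond at C4 is next. C2-C4 turns as well on the way, and the tilt about C2-C4, counted from flat, moves from about 25° through about 0° in the transition structure to about 25°. C4-C2 goes from 1.48 Å through 1.46 Å at the saddle to 1.48 Å. OrbMol v2 imitates ωB97M-V in def2-TZVPD. The energies come last. Gas-phase electronic energy is meant, measured from the starting form. The path involves a climb of 10.3 kcal/mol to the saddle point. The path began from one starting conformer. End minus start is 0.0 kcal/mol, too little to call one the lower. Only one of the two paths over the top was computed.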